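`CC[N+:5](=[CH2:1])[O-:2].CO[C:6]#[CH:7]>>CC[N:5]1[CH2:1][C:6](OC)=[CH:7][O:2]1`

`c1ccc([N+:5](=[CH2:1])[O-:2])cc1.CO[C:6]#[CH:7]>>CO[C:6]1=[CH:7][O:2][N:5](c2ccccc2)[CH2:1]1`

The two reactions drawn here belong to one class: read from left to right, each is a 1,3-dipolar cycloaddition of a nitrone to an alkyne.

Same in the ethyl member and the phenyl member: the alkyne, with its methoxy group on C6 and a hydrogen on the terminal carbon C7, and the core of the nitrone, where N5 carries a formal plus charge, a double bond to the methylene carbon C1 and a single bond to O2, which carries a formal minus charge. The bond changes are also shared. Two bonds form, C1-C6 and O2-C7, and nothing breaks outright. C1-N5 drops to a single bond. C6-C7 drops to a double bond. Reading the labels, the methylene carbon ends up on the methoxy-bearing carbon and the oxygen on the terminal carbon.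

The one difference is the group on N5: an ethyl group in the ethyl member, a phenyl ring joined through one ring carbon in the phenyl member. N5 forms no new bond itself, but it is directly bonded to C1 and O2, the two nitrone atoms that do. The group therefore sits next to the atoms gaining a bond. Each product is a neutral five-membered ring running N5, C1, C6, C7, O2, with a double bond between C6 and C7, the methoxy group on C6 and the ethyl or phenyl group on N5.

Gaps of 1.0 kcal/mol or less are left uncalled; electronic energy and the level B3LYP-D3(BJ)/def2-SVP apply to every barrier here; one set of geometries, from the gas phase, serves both media; the zero of both barriers is the separated molecules. The barriers in the gas phase are 8.9 kcal/mol for the ethyl member and 5.7 kcal/mol for the phenyl member; between the two lies a gap of 3.2 kcal/mol, the phenyl member being the lower. In a conductor-like polarizable continuum model of toluene one finds a barrier of 10.9 kcal/mol for the ethyl member and of 7.4 kcal/mol for the phenyl member, a gap of 3.5 kcal/mol with the phenyl member as the lower. Set against the gas phase, the conductor-like model of toluene moves the ethyl member's barrier by +2.0 kcal/mol and the phenyl member's by +1.7 kcal/mol: the gap (the phenyl member's barrier less the ethyl member's) goes from -3.2 kcal/mol to -3.5 kcal/mol and so moves by 0.3 kcal/mol. Among 266 counted pairs that 274 reactions of the class form, the median size of a barrier's move is 2.2 kcal/mol, that of a gap's move 0.2 kcal/mol; 0.4 kcal/mol or less is the move of eight gaps in ten; where the gap is called in the gas phase, in 183 pairs, the order holds in the conductor-like model of toluene in 173, turns in none and is too close to call in 10; this pair is one of those counted. Turning to a further pair of the class, carry the gap over from the gas phase to the conductor-like model of toluene unchanged and allow 0.4 kcal/mol, which covers eight cases of ten; a barrier by itself moves by 2.2 kcal/mol in the median, at least twice as far as a gap (0.2 kcal/mol); these numbers are on the change of medium alone, not on how true the continuum model is. Worked on this pair: a move of 0.3 kcal/mol, within the allowance of 0.4 kcal/mol; the phenyl member has the lower barrier in the gas phase and in the conductor-like model of toluene alike: the order holds.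

How often such an estimate holds was counted on some computed cases of the class; for further cases it may hold less often.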